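In `C1C[N+:2]([O-:8])=[CH:3]C1.C[C:1](C)=[CH:9]C(F)(F)F>>C[C:1]1(C)[C@H:3]2CCC[N:2]2[O:8][C@H:9]1C(F)(F)F` two bonds have to be made, C3-C1 and O8-C9, and the drawing shows none that breaks. C3-N2 drops to a single bond, and C1-C9 drops to a single bond. As drawn, from left to right, this step is a 1,3-dipolar cycloaddition of a nitrone to an alkene. Partner A is `[O-:8][N+:2]1=[CH:3]CCC1`, which bears N2, C3 and O8, and partner B is `C[C:1](C)=[CH:9]C(F)(F)F`, which bears C1 and C9.

In partner A, N2 and C3 belong to a ring of five atoms, closed by three methylene groups. N2 carries a formal positive charge, O8 a formal negative charge, and C3 a single hydrogen. In partner B, C1 bears two methyl groups, while C9 bears a hydrogen and the trifluoromethyl group. Each new bond joins an end of partner A to an end of partner B: C3 meets C1, and O8 meets C9. The product keeps the ring of partner A and adds a second ring of five atoms, made up of N2, O8, C9, C1 and C3, so the two rings share the N2-C3 bond.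

Several questions stand open at this stage. What do the two new bonds look like at the transition state, and where between reactant and product does that structure lie? Which partner gives electrons to the other, and what does each pay to take up its shape?

The transition state of this case is endo, with the reacting atoms in a ring of five atoms. The calculation characterises it as a saddle point with a single imaginary frequency of 391i cm-1. Its optimised structure has lengths of 2.12 Å for C3-C1 and 2.02 Å for O8-C9 at the transition state. The finished ring has C3-C1 at 1.57 Å at the product end of the path and O8-C9 at 1.43 Å.

Lengths are one measure, and bond orders another. The bond orders are of Wiberg's kind, in the IAO basis and the charges are IAO charges, at B3LYP-D3(BJ)/def2-SVP. The bond order of C3-C1 at the transition state, 0.45, and that of O8-C9, 0.40, are about the same. The two forming bonds have made 45% of their change in bond order on average at the transition state, with a synchronicity of 0.93 at the transition state. And the bonds present from the start? The same structure has a bond order of 1.28 for C3-N2 at the transition state, a bond order of 1.38 for C1-C9 and a bond order of 1.23 for O8-N2. The saddle point is central, and the path runs in one stage.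

Now the matter of which partner gives electrons. On the orbital side, the gap from the HOMO of partner B to the LUMO of partner A at B3LYP-D3(BJ)/def2-SVP, 7.0 eV, is larger than the gap from the HOMO of partner A to the LUMO of partner B at B3LYP-D3(BJ)/def2-SVP, 5.2 eV.

How high is the climb to this saddle point? Unless something else is named, an energy here is a free energy (low modes after Grimme, 1 atm) at ωB97M-V/def2-TZVP on geometries from B3LYP-D3(BJ)/def2-SVP in the gas phase and a barrier is counted from the separated molecules. The calculation gives a 32.1 kcal/mol barrier in free energy (low modes after Grimme, 1 atm) above the separated molecules at ωB97M-V/def2-TZVP//B3LYP-D3(BJ)/def2-SVP in the gas phase.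

What does it cost, in electronic energy, to bend each partner into shape? The electronic distortion energy of partner A at B3LYP-D3(BJ)/def2-SVP in the gas phase, 17.3 kcal/mol, and that of partner B, 16.6 kcal/mol, are about the same. The 17.3 kcal/mol of electronic energy to distort partner A, the 16.6 kcal/mol of electronic energy to distort partner B and the electronic interaction energy of -25.1 kcal/mol between them add up to the barrier of 8.8 kcal/mol in electronic energy above the separated molecules at B3LYP-D3(BJ)/def2-SVP in the gas phase.

Where does the step end? It closes with a -10.2 kcal/mol reaction energy in free energy (low modes after Grimme, 1 atm) between the separate, relaxed molecules of the two sides at ωB97M-V/def2-TZVP//B3LYP-D3(BJ)/def2-SVP in the gas phase.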